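In `COC(=O)[c:5]1nc[cH:9][n:6][n:3]1.CC[C:8]#[CH:1]>>CC[c:8]1[cH:9]cn[c:5](C(=O)OC)[cH:1]1.[N:6]#[N:3]` I have to make C5-C1 and C9-C8 and break C5-N3 and N6-C9. The ring of `COC(=O)[c:5]1nc[cH:9][n:6][n:3]1` has six members, and the ring of `CC[c:8]1[cH:9]cn[c:5](C(=O)OC)[cH:1]1` has six members too. N3 and N6 stay joined and leave as `N#N`. The ester group stays on C5, and the ethyl group stays on C8. As drawn, from left to right, this step is a Diels-Alder reaction of a triazine or pyridazine with an alkyne in which dinitrogen leaves in the same kinetic step. From the saddle point the path followed at this level leads down to the aromatic ring and dinitrogen and passes the bicyclic adduct's geometry without stopping at a minimum.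

How high is the saddle point that carries these bond changes? Which number do I get when the kind of energy changes? From which starting point do I count?

I need a convention before any number: the setting, unless another is named: electronic energy, ωB97M-V/def2-TZVP//B3LYP-D3(BJ)/def2-SVP, the gas phase; a barrier is measured from the separated molecules. I begin with the bare electronic energy, where the calculation gives a 20.8 kcal/mol barrier in electronic energy above the separated molecules at ωB97M-V/def2-TZVP//B3LYP-D3(BJ)/def2-SVP in the gas phase. Zero-point energy is the next term, and the saddle point stands at a 21.6 kcal/mol barrier in electronic energy with zero-point energy above the separated molecules at ωB97M-V/def2-TZVP//B3LYP-D3(BJ)/def2-SVP in the gas phase.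

The enthalpy of activation is the heat content of the saddle point minus that of the starting molecules, with zero-point and thermal energy included. Here the computed climb is a 21.0 kcal/mol barrier in enthalpy above the separated molecules at ωB97M-V/def2-TZVP//B3LYP-D3(BJ)/def2-SVP in the gas phase. Free energy is next, and I note a 34.3 kcal/mol barrier in free energy (harmonic, 1 atm) above the separated molecules at ωB97M-V/def2-TZVP//B3LYP-D3(BJ)/def2-SVP in the gas phase. I switch the low modes to Grimme's treatment and get a 34.9 kcal/mol barrier in free energy (low modes after Grimme, 1 atm) above the separated molecules at ωB97M-V/def2-TZVP//B3LYP-D3(BJ)/def2-SVP in the gas phase. Then I change the standard state and land on a 33.0 kcal/mol barrier in free energy (low modes after Grimme, 1 M) above the separated molecules at ωB97M-V/def2-TZVP//B3LYP-D3(BJ)/def2-SVP in the gas phase.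

From where do I count? So far my zero is the separated molecules. The two partners also form a complex, and that zero carries a 25.1 kcal/mol barrier in electronic energy above the complex of the two partners at ωB97M-V/def2-TZVP//B3LYP-D3(BJ)/def2-SVP in the gas phase. The complex serves as zero for the free energy too, with a 26.8 kcal/mol barrier in free energy (low modes after Grimme, 1 M) above the complex of the two partners at ωB97M-V/def2-TZVP//B3LYP-D3(BJ)/def2-SVP in the gas phase. How far apart do the two zeros lie? Counted from the complex of the two partners the barrier in electronic energy at B3LYP-D3(BJ)/def2-SVP in the gas phase is 5.8 kcal/mol higher than counted from the separated molecules. One caution: in a basis of this size each partner borrows the other's basis functions once the two are close, which lowers the complex and the transition state by a few kcal/mol against the separated molecules (basis-set superposition).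

Where does the step lead? The path ends with a reaction energy in electronic energy between the minima at the two ends of the path at ωB97M-V/def2-TZVP//B3LYP-D3(BJ)/def2-SVP in the gas phase that comes to -103.8 kcal/mol. I also have a reaction energy in electronic energy between the minima at the two ends of the path at B3LYP-D3(BJ)/def2-SVP in the gas phase that comes to -101.4 kcal/mol.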